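The bonds to be made and broken can be read by atom label from the reaction as drawn: `C[C:5](C)=[S+:9][O-:8].FC(F)(F)c1ccc([C:4]#[CH:1])cc1>>C[C:5]1(C)[S:9][O:8][C:4](c2ccc(C(F)(F)F)cc2)=[CH:1]1`.

The step drawn here, read from left to right, is a 1,3-dipolar cycloaddition of a sulfine (a thiocarbonyl oxide) to an alkyne.

On the left stand two molecules. In the sulfine, C5 carries two methyl groups and is joined by a double bond to S9; S9 bears a formal positive charge, and O8, bonded to S9, bears a formal negative charge. The alkyne is a terminal one: C1 carries one hydrogen, and C4, at the other end of the triple bond, carries a phenyl ring with a trifluoromethyl group in the para position. On the right stands one molecule, a neutral five-membered ring.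

Two bonds form, and each links the two starting molecules. C5-C1 joins the dimethyl carbon of the sulfine to the hydrogen-bearing carbon of the alkyne. O8-C4 joins the oxygen of the sulfine to the aryl-bearing carbon of the alkyne. No bond breaks outright. C5-S9 drops to a single bond, and the formal charges on S9 and O8 are gone. C1-C4, a triple bond on the left, is a double bond on the right, the one double bond of the ring. The ring runs C5, S9, O8, C4, C1 and back to C5. C5 now has four single bonds: to its two methyl groups, to S9 and to C1. S9 has two neighbours, C5 and O8, and O8 has two, S9 and C4.

The two levels differ in how the energy is computed, not in the structures: the geometries are those of B3LYP-D3(BJ)/def2-SVP; reaction energies are differences between the separate, relaxed molecules of the two sides; electronic energies in the gas phase are used throughout. The reaction energy of this step is -52.9 kcal/mol at B3LYP/def2-SVP, -60.1 kcal/mol at B3LYP-D3(BJ)/def2-SVP: a shift of -7.2 kcal/mol. In this class, with 679 steps counted, the same change of level shifts the reaction energy by -8.7 kcal/mol in the median, by -10.6 kcal/mol to -6.5 kcal/mol in eight of ten; this step, one of those counted, lies inside that span. On a further step of the class, its reaction energy at B3LYP/def2-SVP less 8.7 kcal/mol stands for the one at B3LYP-D3(BJ)/def2-SVP, allowing 2.2 kcal/mol, as far as that span reaches from the median; that margin is on the change of level alone. Worked on this step, -52.9 kcal/mol less 8.7 kcal/mol makes -61.6 kcal/mol, against -60.1 kcal/mol at B3LYP-D3(BJ)/def2-SVP, a gap of 1.5 kcal/mol, inside the margin. Oxidised sulfur needs a larger basis than def2-SVP. On the same geometries the more reliable ωB97M-V/def2-TZVP gives this step a reaction energy of -48.8 kcal/mol.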